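Look at the step as drawn: `[RhH2+:4]<-1<-2(<-[P:6](C)(CCC[P:7]1(C)C)C)(<-[OH:5]C)<-[CH:8](=[CH2:3]2)[C@@H](/C=C/c1c(F)cc(cc1)F)c1ccc(cc1[O:1]C)OC>>[RhH+:4]<-1([C@@H:8]([CH3:3])[C@H](c2ccc(cc2[O:1]C)OC)/C=C/c2ccc(cc2F)F)(<-[OH:5]C)<-[P:6](C)(CCC[P:7]1(C)C)C`

Put your finger on the difluorophenyl ring at the far end. Walk along the chain alkene to the carbon that carries the dimethoxyphenyl ring, and note O1, the oxygen of the methoxy group next to the ring's point of attachment. One bond on, you reach C8, and C8 is doubly bonded to the terminal carbon C3. Rh4 holds that pair side-on, and with that you have arrived at the metal. The change drawn is an insertion of an alkene into one rhodium-hydrogen bond of a cationic dihydride. Two hydrides sit on Rh4: H4, the one that travels, and a second that stays in place throughout. The ligands on Rh4 at the start include bis(dimethylphosphino)propane and methanol. What charge does the whole assembly carry? The complex holds one positive charge overall, and no counterion was included. Which atoms move? C3-H4 forms, and Rh4-H4 and Rh4-C3 pass into an agostic contact. Must the alkene turn first? The alkene starts lined up with the bond from Rh4 to H4, so no turn is in the barrier. What becomes of H4 and C3 at the end? At the end H4 and C3 are held by Rh4 in an agostic contact that is not drawn.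

A neural network potential named OrbMol v2 supplied both geometries and energies. Now follow the shape through the three points, beginning with the travelling hydride. Rh4-H4 is 1.58 Å in the reactant form, 1.63 Å at the saddle point and 1.83 Å in the product form. At the saddle point Rh4-C3 measures 2.25 Å; it is 2.28 Å in the reactant form and 2.32 Å in the product form. Next, look at the alkene carbons. At the transition state C8-C3 is 1.42 Å; it is 1.37 Å in the reactant form and 1.49 Å in the product form. At the saddle point Rh4-C8 is 2.16 Å, in the product form 2.07 Å. At the transition state the angle Rh4-H4-C3 comes to about 90°; it is 71° in the reactant form and 97° in the product form. And the new bond? C3-H4 is 1.20 Å in the product form. No length is given for C3-H4 at the saddle point, where the method is less certain. Now turn to the two phosphorus atoms of the chelate. Rh4-P7 is 2.36 Å in the reactant form, 2.31 Å at the saddle point and 2.23 Å in the product form. Rh4-P6 passes from 2.26 Å in the reactant form to 2.30 Å in the transition structure and to 2.35 Å in the product form. What does H5 of the methanol do with O1 on the aryl ring? The contact H5···O1 stays at 1.8 Å throughout.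

OrbMol v2 was fitted to ωB97M-V/def2-TZVPD; a small network taught at this level on similar steps corrected its electronic energies. Now you can read the energies. Energies are gas-phase electronic energy, counted from the starting minimum. From that zero you make a climb of 4.6 kcal/mol to the saddle point. The barrier comes from a single initial conformer. End minus start is 0.3 kcal/mol, too little to call one the lower. The electronic energies include no zero-point energy, while a hydrogen moves in this step. The remaining steps of the cycle were left out. Forms with the ligands rearranged were not computed.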